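At the reactant end of the path, before any bond has started to change, all the atoms of the step still belong to one molecule, and the whole change is drawn as `COC(OC)[C@@H]1C[C@H:1]2[N:3]=[N:9][C@:4]1(C)[N:6]=[N:7]2>>COC(OC)[C@@H]1C[CH:1]=[N:3][N:9]=[C:4]1C.[N:7]#[N:6]`. The step drawn here, read from left to right, is a retro-Diels-Alder loss of dinitrogen from the bicyclic adduct of an azine and an alkene. The reactant `COC(OC)[C@@H]1C[C@H:1]2[N:3]=[N:9][C@:4]1(C)[N:6]=[N:7]2` has two bridgehead carbons, C1 and C4, joined by three bridges of two atoms each. One bridge is the nitrogen pair N6 and N7, linked by a double bond, with N6 on C4 and N7 on C1. A second is the nitrogen pair N3 and N9, also linked by a double bond, with N3 on C1 and N9 on C4. The third is a carbon bridge, with a methylene group on C1 and a ring methine carbon on C4. Any two of the bridges close a six-membered ring, so the molecule holds three such rings. The two bridgeheads differ as drawn. C1 carries one hydrogen, and its carbon neighbour is the methylene group. C4 carries a methyl group and no hydrogen, and its carbon neighbour is the methine carbon. That methine carbon bears a dimethoxymethyl group, a carbon with two methoxy groups and one hydrogen. C1, C4 and the methine carbon are all drawn as stereocentres.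

Two bonds break in this step, C4-N6 and N7-C1, and the drawing shows no new bond between atoms that were unconnected. N6 and N7 leave as `[N:7]#[N:6]`, and N6-N7 rises to a triple bond. The remaining nitrogen bridge reorganises: C4-N9 rises to a double bond, C1-N3 rises to a double bond, and N3-N9 drops to a single bond. The product `COC(OC)[C@@H]1C[CH:1]=[N:3][N:9]=[C:4]1C` is a single six-membered ring of C1, N3, N9, C4, the methine carbon and the methylene carbon. C1 still carries its hydrogen and C4 its methyl group, and each is now a doubly bonded ring carbon, so neither remains a stereocentre as drawn. The methine carbon keeps the dimethoxymethyl group and stays a stereocentre.

Energies are electronic, at B3LYP-D3(BJ)/def2-SVP in the gas phase, counted from the minimum at the reactant end of the path; how far a bond has come means the share made of its change in Wiberg bond order between the path's two ends. 10.2 kcal/mol is the barrier, -34.9 kcal/mol the reaction energy. At the saddle point C4-N6 measures 1.83 Å (bond order 0.54) and N7-C1 measures 1.80 Å (bond order 0.57). There the two breaking bonds have come 43% of their way on the mean; in its class, 376 steps computed alike, the median is 39% and eight of ten lie between 36% and 42%: this step lies at the upper edge of that span, within a point of its end. Up to a reaction energy of -35.3 kcal/mol, their median, these steps make up the more downhill half, with saddle points at a median of 38%; the other half at 39%: within a point of each other: in this class the two halves do not part; this step is of the less downhill half. Beside two other classes computed alike, from the most downhill on, each with its median reaction energy and the median of how far the bonds have come at its saddle points: this step's class, 376 steps: -35.3 kcal/mol, 39%; a 1,3-dipolar cycloaddition of a nitrone to a thiocarbonyl group, 32 steps: -15.2 kcal/mol, 34%; a cheletropic loss of sulfur dioxide from a 2,7-dihydrothiepine 1,1-dioxide to a hexa-1,3,5-triene whose middle double bond is cis along the chain, 106 steps: +12.3 kcal/mol, 64%. Eight of ten or more of the steps of this step's class keep within 3 points of its median; allow for as much on a next step of the class. At the more reliable ωB97M-V/def2-TZVP the median reaction energy for the cheletropic loss of sulfur dioxide from a 2,7-dihydrothiepine 1,1-dioxide to a hexa-1,3,5-triene whose middle double bond is cis along the chain would be about +22 kcal/mol in place of +12.3 kcal/mol.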